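Start with the drawing. The formyl member is `O=C[C:1]([CH:7]=[CH2:6])=[CH2:3].Fc1ccc(C[CH:9]=[O:4])cc1>>O=C[C:1]1=[CH:7][CH2:6][C@H:9](Cc2ccc(F)cc2)[O:4][CH2:3]1`. The diene `[CH2:6]=[CH:7][C:1](=[CH2:3])C=O` carries a formyl group on C1, and its partner is the aldehyde `[O:4]=[CH:9]Cc1ccc(F)cc1`. In the bromo member the diene is `[CH2:6]=[CH:7][C:1](=[CH2:3])Br`, with bromine on C1 and the same aldehyde. That is the one change. The diene chain runs C3, C1, C7, C6, with C3 and C6 as its two ends. The aldehyde brings C9 and O4, and C9 also holds a side chain ending in a fluorophenyl ring. Two bonds form: C6-C9 and C3-O4. The product ring has six atoms: C1, C7, C6, C9, O4 and C3. In the drawing, C7-C1 rises to a double bond, while C6-C7, C1-C3 and C9-O4 each drop to a single bond. C1 forms neither new bond, but it is joined directly to C3, so the varied group sits next to a reacting atom.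

What should the group on C1 do, going by the structures alone? The forecaster reasoned that an unactivated carbonyl would need a diene able to feed its filled orbital into the empty orbital of the carbonyl. It pictured positive character building across C7, C1 and C3 during the step. The forecaster thought that bromine would return electron density through its lone pairs and would tolerate that positive character. The forecaster argued that the formyl group would drain the diene of electron density and would destabilize positive character on C1, but it was mistaken to put the charge there, since an allyl cation carries its charge mainly on the end carbons, here C7 and C3. Pairing an electron-poor diene with an electron-poor carbonyl should show up in the barrier. The forecaster concluded that the bromo member would have the lower barrier, and it guessed a definite size for the gap.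

The level is ωB97M-V/def2-TZVP//B3LYP-D3(BJ)/def2-SVP in the gas phase, the energies are given in electronic energy and a barrier is counted from the separated molecules, unless something else is named. The blind forecast that the bromo member would have the lower barrier does not hold: the barrier in electronic energy above the separated molecules at ωB97M-V/def2-TZVP//B3LYP-D3(BJ)/def2-SVP in the gas phase for the formyl member, 19.5 kcal/mol, is lower than that for the bromo member, 25.0 kcal/mol. The barrier in electronic energy above the separated molecules at ωB97M-V/def2-TZVP//B3LYP-D3(BJ)/def2-SVP in the gas phase of the formyl member lies 5.5 kcal/mol below that of the bromo member. As for the size of that difference, the blind forecast of 3.0 kcal/mol for the gap by which the bromo member would lie below the other, both barriers taken in electronic energy above the separated molecules at ωB97M-V/def2-TZVP//B3LYP-D3(BJ)/def2-SVP in the gas phase, came out 8.5 kcal/mol too large.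

Now each transition state, with the group on C1 in mind. By bond order is meant the Wiberg bond order in the IAO basis, by charge the IAO charge, at B3LYP-D3(BJ)/def2-SVP. The atom next to the group is C3, and the new bond there is C3-O4. The formyl member has -0.11 e on C3 at the transition state of the formyl member, and the bromo member has -0.13 e on C3 at the transition state of the bromo member. Then C3-O4 and C6-C9 themselves, with the atoms around them: the two members are about the same in the share of its change in bond order that C6-C9 has made, the share of its change in bond order that C3-O4 has made, the charge on C6, the charge on C9 and the charge on O4, all at the transition state. Placed on the path, the transition state is central in both members. At the product end, the reaction energy in electronic energy between the separate, relaxed molecules of the two sides at ωB97M-V/def2-TZVP//B3LYP-D3(BJ)/def2-SVP in the gas phase for the formyl member, -32.4 kcal/mol, is lower than that for the bromo member, -29.6 kcal/mol. Last, the pair of barriers again: the barrier in electronic energy above the separated molecules at B3LYP-D3(BJ)/def2-SVP in the gas phase for the bromo member, 17.8 kcal/mol, is higher than that for the formyl member, 12.6 kcal/mol.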